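On seeing `C1COC([C@@H:1]([CH:9]=[CH2:3])[S:4][C:6]#[N:2])O1>>C1COC(/[CH:1]=[CH:9]\[CH2:3][N:2]=[C:6]=[S:4])O1`, the forecaster thought first of a single cyclic array of six atoms in which no charges would need to separate fully. The step drawn here, read from left to right, is a [3,3]-sigmatropic rearrangement of an allylic cyanate or thiocyanate to an isocyanate or isothiocyanate.

The drawing fixes the atoms involved. The reactant holds a five-membered ring with two oxygen atoms, a cyclic acetal. The acetal carbon stands on C1, which also bears S4 and C9. C9 is joined to the terminal carbon C3 by a double bond. S4 is joined to C6, and C6 is tied to N2 by a triple bond. N2 and C3 are thus the two ends of a chain of six atoms. The new bond N2-C3 forms and S4-C1 breaks. C1-C9 rises to a double bond, and C9-C3 drops to a single bond. C6-S4 rises to a double bond, and N2-C6 goes from a triple to a double bond. In the product, the acetal carbon still stands on C1, C3 carries N2, and S4 is bonded to C6 alone.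

The forecaster reasoned that the barrier should stay beneath that of a bond homolysis. The forecaster argued that the acetal-bearing carbon should lend some assistance to the loosening of S4-C1. It judged that the new double bond C1-C9 would be somewhat stabilised by the acetal group. The forecaster thought the thiocyanate group should be a good leaving fragment at sulfur and a good nucleophile at nitrogen. The forecaster reasoned that the conversion of the triple bond into the heterocumulene would release energy, and it concluded that the transition state should sit roughly midway along the path. The forecaster pictured S4-C1 as stretched at the transition state because sulfur would be large and its bond to carbon long. It expected the forming N2-C3 distance to be the shorter of the two because both atoms would come from the first row. The forecaster concluded with a value for the barrier and a value for each of the two distances.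

For what follows, the level is B3LYP-D3(BJ)/def2-SVP in the gas phase, the energies are given in electronic energy and a barrier is counted from the minimum at the reactant end of the path, unless something else is named. The optimised saddle point has a single imaginary frequency of 285i cm-1. By bond order is meant the Wiberg bond order in the IAO basis, by charge the IAO charge. How far have the bonds of the ring come at this point? The bond that forms and the bond that breaks show an N2-C3 bond order of 0.32 at the transition state and an S4-C1 bond order of 0.30. Around C6 the same structure shows a C6-S4 bond order of 1.51 and an N2-C6 bond order of 2.40. Along the carbon chain it shows a C1-C9 bond order of 1.50 and a C9-C3 bond order of 1.43. N2-C3 has covered 33% of the way to its product bond order, and S4-C1 has covered 67% of the way to its product bond order. The two forming and breaking bonds have made 50% of their change in bond order on average. The blind forecast that the transition state would be central holds: the transition state is central. The path has a single stage. S4-C1 is further along than N2-C3 at the transition state, and along the path S4-C1 changes before N2-C3. Of the stretching of the two forming and breaking bonds in the imaginary mode, N2-C3 makes up 72%. Of the stretching of the two forming and breaking bonds in the imaginary mode, S4-C1 makes up 28%.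

The charges on the end atoms of the array come next. At the sulfur end the calculation assigns a charge of 0.22 e on S4 at the reactant end of the path and a charge of -0.01 e on S4 at the transition state. At the nitrogen end it assigns a charge of -0.23 e on N2 at the reactant end of the path and a charge of -0.29 e on N2 at the transition state. The carbon that loses sulfur has a charge of -0.17 e on C1 at the reactant end of the path and a charge of -0.08 e on C1 at the transition state. The carbon that receives nitrogen has a charge of -0.27 e on C3 at the reactant end of the path and a charge of -0.14 e on C3 at the transition state.

Now the distances of the two bonds. The product carries an N2-C3 distance of 1.44 Å at the product end of the path, and the saddle point carries an N2-C3 distance of 2.11 Å at the transition state. The forecast of 2.20 Å for N2-C3 is 0.09 Å longer than the calculated value and counts as a hit. On the breaking side, the reactant has an S4-C1 distance of 1.88 Å at the reactant end of the path, and the saddle point has an S4-C1 distance of 2.60 Å at the transition state. The forecast of 2.45 Å for S4-C1 is 0.15 Å shorter than the calculated value and counts as a hit.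

The energies of the step remain. The profile has a -11.3 kcal/mol reaction energy between the minima at the two ends of the path, in electronic energy at B3LYP-D3(BJ)/def2-SVP in the gas phase. The climb to the saddle point comes out as a barrier of 19.0 kcal/mol above the minimum at the reactant end of the path, in electronic energy at B3LYP-D3(BJ)/def2-SVP in the gas phase. The blind forecast of 27.0 kcal/mol for the barrier in electronic energy above the minimum at the reactant end of the path at B3LYP-D3(BJ)/def2-SVP in the gas phase lies 8.0 kcal/mol over the calculated value. With the geometries unchanged, a better level, ωB97M-V/def2-TZVP, gives this step a barrier of 27.6 kcal/mol. For steps of this kind ωB97M-V/def2-TZVP puts the reaction energy about 6 kcal/mol higher than B3LYP-D3(BJ)/def2-SVP does, which would make it about -5 kcal/mol for this step.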